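A: The bonds to make and break: in `c12ncc[n:3]c2cc(cc1)NC(=O)c1oc(cc1)Br.[CH3:2][Cl:1]>>[n+:3]1(c2c(ncc1)ccc(NC(=O)c1oc(cc1)Br)c2)[CH3:2].[Cl-:1]`, N3-C2 forms and C2-Cl1 breaks.

B: What stands on those atoms?

A: C2 is a methyl carbon bearing three hydrogens and Cl1. N3 is a ring nitrogen with two ring neighbours and no hydrogen, in a six-membered ring that holds a second nitrogen and is fused to a benzene ring.

B: Do the amide group and the bromine on the furan ring take part?

A: Neither carries a label, and their bonds stand unchanged on both sides.

B: And the product side?

A: N3 bears C2 and a positive formal charge, and Cl1 stands alone as chloride.

B: The change drawn is a substitution of halide by the ring nitrogen of a pyridine-type heteroarene.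

B: Two questions are open. How stretched is C2-Cl1 at the transition state, and how close has C2 come to N3 there?

A: The calculation has lengths of 1.86 Å for N3-C2 and 2.37 Å for C2-Cl1 at the saddle. Beside these stand a C2-Cl1 distance of 1.79 Å at the path's start and an N3-C2 distance of 1.47 Å at the end of the path.

B: How much bonding do those two distances carry?

A: Here bond orders (Wiberg) and charges stem from GFN2-xTB. The two bonds come out with an N3-C2 bond order of 0.49 at the transition state and a C2-Cl1 bond order of 0.41.

B: Which partner gives electrons?

A: In the computed structures, the substrate has given up charge at the saddle point, and the chloromethane has taken up charge at the saddle point.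

B: That leaves the energy. What lies behind it?

A: Behind energies and geometries stands OrbMol v2, a neural network potential. For energies, barriers count from the two partners' complex, as gas-phase free energy (298 K and 1 atm, Grimme's treatment of low modes), unless noted.

B: How high is the step?

A: The computation gives a 38.8 kcal/mol barrier. The path was traced from one initial conformer. The potential imitates ωB97M-V/def2-TZVPD.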